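In `CC(C)(C)[C:9](=[O:2])[CH-:3][N+:6]#[C:1]c1ccoc1>>CC(C)(C)[c:9]1[o:2][c:1](-c2ccoc2)[n:6][cH:3]1`, the one bond to be made is C1-O2, and none has to break. As drawn, from left to right, this step is a ring closure of a C-acyl nitrile ylide to an oxazole. Around the new bond the drawing rewrites its neighbours: C9-O2 drops to a single bond, C3-C9 rises to a double bond, and C1-N6 drops to a double bond. The drawn reactant is an open chain, and its atoms can be read off in sequence: C1, N6, C3, C9, O2. C1 and O2 stand at the two ends of that chain, so the new bond joins its ends. The new ring of the product has five members. C1 bears a furan ring, C9 bears a tert-butyl group, and C3 bears one hydrogen. C3 carries the formal negative charge and N6 the formal positive one.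

Several things are open at this stage. How far apart are C1 and O2 at the transition state, and how far has their bond come there? Has the drawn pattern of the reactant begun to give way around it? Does O2 pass electrons to C1 on the way up? How high is the climb, and where does the step end?

The charges are IAO charges and the bond orders are of Wiberg's kind, in the IAO basis, at B3LYP-D3(BJ)/def2-SVP. The optimised saddle point has C1-O2 measuring 2.62 Å at the transition state, and the finished ring has C1-O2 measuring 1.36 Å at the product end of the path. In terms of bonding, C1-O2 stands at 5% of its change in bond order at the transition state, with a bond order of 0.13 for C1-O2.

Next come the bonds of the chain itself, drawn triple between C1 and N6, double between C9 and O2, and single between C3 and C9. The same structure has a bond order of 2.24 for C1-N6, a bond order of 1.62 for C9-O2 and a bond order of 1.23 for C3-C9.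

The electrons are the next matter, and the two ends of the new bond are the atoms to inspect. The carbon end carries 0.06 e on C1 at the reactant end of the path and 0.18 e on C1 at the transition state. The oxygen end carries -0.47 e on O2 at the reactant end of the path and -0.51 e on O2 at the transition state. This is an early transition state.

The remaining questions concern energy. Unless the sentence names something else, read every energy as electronic energy at ωB97M-V/def2-TZVP on geometries from B3LYP-D3(BJ)/def2-SVP in the gas phase and every barrier as measured from the reactant at its lowest located minimum. For the climb to the saddle point, the calculation gives a barrier of 0.7 kcal/mol in electronic energy above the reactant at its lowest located minimum at ωB97M-V/def2-TZVP//B3LYP-D3(BJ)/def2-SVP in the gas phase. The computed step ends with a reaction energy that comes to -50.4 kcal/mol in electronic energy between the reactant and the product, each at its lowest located minimum at ωB97M-V/def2-TZVP//B3LYP-D3(BJ)/def2-SVP in the gas phase.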